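`[CoH:3]<-1(<-[C-]#[O+])(<-[C-]#[O+])(<-[CH2:1]=[CH:5]1Cn1c(-c2ccccc2)nnc1SCC(=O)c1ccccc1)<-[C-:4]#[O+]`

The organic partner is a phenyl-substituted triazole whose ring nitrogen carries an allyl group and whose ring carbon carries a thioether arm ending in a phenyl ketone; the terminal alkene of the allyl group, C1-C5, sits side-on on cobalt Co3, which also holds the hydride H3. The step reads: `[CoH:3]<-1(<-[C-]#[O+])(<-[C-]#[O+])(<-[CH2:1]=[CH:5]1Cn1c(-c2ccccc2)nnc1SCC(=O)c1ccccc1)<-[C-:4]#[O+]>>[Co:3](<-[C-:4]#[O+])(<-[C-]#[O+])([C@H:5](Cn1c(nnc1-c1ccccc1)SCC(=O)c1ccccc1)[CH3:1])<-[C-]#[O+]`. Arrows in the drawing mark ligand atoms that lend electrons to the metal, and arrows from neighbouring carbons stand for one side-on hold. The step is a hydride shift from cobalt to the end carbon of a bound alkene. C1-H3 forms, and Co3-H3 and Co3-C1 pass into an agostic contact. In the end structure C5 holds cobalt as a secondary alkyl carbon, C1 has become a methyl group, and the methylene link to the triazole stays on C5. The ligands of Co3 at the start include three carbon monoxide ligands, and the same set remains on cobalt at the end. The alkene starts lined up with the bond from Co3 to H3. At the start C4 stands opposite H3 on Co3, and at the end it stands beside H3. The source of energies and coordinates is a neural network potential named OrbMol v2; OrbMol v2 was fitted to ωB97M-V/def2-TZVPD, and a small network trained at that level on like steps corrected energies and geometries alike. All three points were treated as singlets, and one arrangement of the ligands was computed.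

The forecaster had the structures, the type of step, the method and a remark on the start, and no number. The forecaster judged that C4 already weakened and polarised the Co3-H3 bond, and that little reorganisation stood between H3 and C1, which made the step look easy. It reasoned that the barrier rose a little as H3 went to the unsubstituted carbon, leaving Co3 to hold the more crowded C5 with its bulky triazole arm. It also weighed the electron-poor metal, which helped hydride transfer but gave a fairly strong alkene hold to lose. For the product it expected a secondary alkyl on an unsaturated metal, with the new carbon-hydrogen and cobalt-carbon bonds paying for the lost cobalt-hydrogen bond and alkene donation, and with the open site and the strain at C5 taking back part of the gain. It judged that an agostic contact from the new methyl group, or a nearby heteroatom, could recover some energy, and it settled on a mildly downhill step. Reasoning that an easy downhill step has an early saddle point, it expected H3 to stay near the metal and the new bond to C1 to remain long though clearly bonding.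

The zero is the starting minimum, with gas-phase electronic energy. Against a barrier that comes to 8.3 kcal/mol for the way back, the forward direction has a 1.9 kcal/mol barrier. A single starting conformer lies behind the barrier. The guess for the barrier, 9.0 kcal/mol, came out 7.1 kcal/mol too high. In one direction, forward or back, the barrier is near the error of the method. The end lies 6.4 kcal/mol below the start. On end minus start the forecaster said -5.0 kcal/mol, which is 1.4 kcal/mol too high. Along the path of the moving hydrogen, the forming bond comes first. At the transition state C1-H3 is 1.64 Å, in the second minimum 1.17 Å. The guess for C1-H3 in the transition structure, 1.70 Å, came out 0.06 Å too long. Co3-H3 passes from 1.48 Å in the first minimum to 1.50 Å at the saddle point and to 1.76 Å in the second minimum. The forecast of 1.54 Å for Co3-H3 at the saddle point came out 0.04 Å too long. The cobalt-carbon contacts complete the picture at the metal. Co3-C1 moves from 2.21 Å in the first minimum to 2.13 Å in the transition state and to 2.21 Å in the second minimum. Co3-C5 goes from 2.08 Å in the transition structure to 1.96 Å in the second minimum. The drawing omits it, but at the end H3 and C1 are still held by Co3, an agostic contact. The former alkene unit follows. At the saddle point C5-C1 comes to 1.40 Å; it is 1.36 Å in the first minimum and 1.50 Å in the second minimum. At the saddle point the angle Co3-H3-C1 comes to 85°, and at the saddle point the angle C5-Co3-H3 comes to 89°. Zero-point energy is missing from the electronic energies, while a hydrogen moves in this step. No other reactive group of the molecule was tried. The drawing fixed which carbon ends on cobalt, and the calculation did not choose it.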